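The bonds at stake are read from the reaction as drawn, `COC(=O)c1ccc([C:2]#[N+:6][CH-:8][C:3](C(F)(F)F)=[O:5])cc1>>COC(=O)c1ccc(-[c:2]2[n:6][cH:8][c:3](C(F)(F)F)[o:5]2)cc1`. One bond forms, C2-O5, and none breaks in the drawing. Bonds already present change as well. C2-N6 is drawn triple on the left and stands in the ring on the right. C3-O5 drops to a single bond. C8-C3 gains double-bond character. On the left, N6 carries a formal positive charge and C8 a formal negative charge, while the right side carries no formal charges. The open chain of C2, N6, C8, C3 and O5 joins end to end, the carbonyl oxygen O5 becoming bonded to C2. The product holds a five-membered ring. The aryl ring with its ester group stays on C2, and the trifluoromethyl group stays on C3.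

As drawn, from left to right, this step is a ring closure of a C-acyl nitrile ylide to an oxazole.

How high is the saddle point between the two ends? How far does that height move when the method changes on fixed structures? What happens to it in a continuum medium? And where does the step lead in energy? This one saddle point carries several numbers, each correct within its own convention, and the convention has to come first.

What follows is electronic energy at ωB97M-V/def2-TZVP on geometries from B3LYP-D3(BJ)/def2-SVP in the gas phase, with each barrier counted from the reactant at its lowest located minimum, wherever nothing else is named. The step has a barrier that comes to 0.8 kcal/mol above the reactant at its lowest located minimum, in electronic energy at ωB97M-V/def2-TZVP//B3LYP-D3(BJ)/def2-SVP in the gas phase.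

Now the method changes. Keeping the structures of the saddle point and of the minima on both sides as B3LYP-D3(BJ)/def2-SVP gave them, the barrier in electronic energy above the reactant at its lowest located minimum in the gas phase is 1.4 kcal/mol at B3LYP-D3(BJ)/def2-SVP, 0.6 kcal/mol at B3LYP-D3(BJ)/6-31G(d), 1.8 kcal/mol at B3LYP-D3(BJ)/def2-TZVP and 0.8 kcal/mol at ωB97M-V/def2-TZVP. Two of these values can be set directly against the value from the level that supplied the geometries. For the first pairing, going from B3LYP-D3(BJ)/def2-SVP to B3LYP-D3(BJ)/6-31G(d)//B3LYP-D3(BJ)/def2-SVP, in electronic energy in the gas phase, moves the barrier, counted from the reactant at its lowest located minimum, by 0.8 kcal/mol: the two values count as about the same. For the second pairing, going from B3LYP-D3(BJ)/def2-SVP to B3LYP-D3(BJ)/def2-TZVP//B3LYP-D3(BJ)/def2-SVP, in electronic energy in the gas phase, moves the barrier, counted from the reactant at its lowest located minimum, by 0.4 kcal/mol: the two values count as about the same.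

The continuum treatments come last, one solvent at a time. With the first solvent, going from the gas phase to a conductor-like polarizable continuum model of acetonitrile at B3LYP-D3(BJ)/def2-SVP, in electronic energy, raises the barrier, counted from the reactant at its lowest located minimum, by 2.2 kcal/mol. Under the second model of that solvent, going from the gas phase to the SMD (solvation model based on density) continuum model of acetonitrile at B3LYP-D3(BJ)/def2-SVP, in electronic energy, raises the barrier, counted from the reactant at its lowest located minimum, by 2.3 kcal/mol. With the other solvent, going from the gas phase to a conductor-like polarizable continuum model of toluene at B3LYP-D3(BJ)/def2-SVP, in electronic energy, raises the barrier, counted from the reactant at its lowest located minimum, by 1.2 kcal/mol. Under its second model, going from the gas phase to the SMD (solvation model based on density) continuum model of toluene at B3LYP-D3(BJ)/def2-SVP, in electronic energy, raises the barrier, counted from the reactant at its lowest located minimum, by 1.5 kcal/mol.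

The last question concerns where the step leads. The step shows a reaction energy of -38.1 kcal/mol between the minima at the two ends of the path, in electronic energy at B3LYP-D3(BJ)/def2-SVP in the gas phase. The step has a reaction energy of -46.7 kcal/mol between the minima at the two ends of the path, in electronic energy at ωB97M-V/def2-TZVP//B3LYP-D3(BJ)/def2-SVP in the gas phase.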